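How high is the barrier for this step? Here is the drawing, start to end: `[CoH:5]<-1(<-[C-]#[O+])(<-[C-]#[O+])(<-[P:4](C)(C)c2ccccc2)<-[CH:1](=[CH2:3]1)[C@@]1(C(O)=C(C)C(S1)=O)C>>[Co:5](<-[P:4](c1ccccc1)(C)C)(<-[C-]#[O+])([C@H:1]([CH3:3])[C@@]1(C(O)=C(C(=O)S1)C)C)<-[C-]#[O+]`

The step is a hydride shift from cobalt to the end carbon of a bound alkene. Co5 holds H5 and, side-on, the alkene of C1 and C3. C1 carries a five-membered sulfur ring through a ring carbon that also bears a methyl group, and C3 is the unsubstituted end of the alkene. The ligands of Co5 at the start include dimethylphenylphosphine and two carbon monoxide ligands. C3-H5 forms, and Co5-H5 and Co5-C3 pass into an agostic contact. Though it is not drawn, at the end H5 and C3 are still held by Co5, an agostic contact. The source of energies and geometries is OrbMol v2 (a neural network potential); OrbMol v2 imitates ωB97M-V/def2-TZVPD, and a small network taught at that level on like steps corrected geometries and energies alike. The complex was computed as a singlet at all three points.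

The forecaster had the structures, the type of step, the method and a remark on the start, but no number. The forecaster reasoned that the phosphine made the metal electron-rich, which held the alkene a little more firmly through back-donation and also left H5 more hydridic and ready to migrate. It judged that cobalt hydrides of this kind insert easily, as the metal-hydrogen bond is fairly weak and the metal readily accepts an agostic contact, and it took the intrinsic cost as modest. It then reasoned that the alkene had to turn and give up some back-bonding, a cost counted from the relaxed minimum. It expected crowding to grow against the phosphine and carbonyls as C1, which carries the quaternary ring carbon, tightened onto cobalt. It added that the phosphine applied some pressure during the turn, though it judged that the same ligand might help push the hydride across. It called the step mildly exothermic or near neutral and placed the saddle point fairly early to central, with H5 still firmly on the metal and still far from C3.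

Gas-phase electronic energy is meant, counted from the first minimum. The step passes through a saddle point 11.3 kcal/mol above the start. The barrier rests on a single starting conformer. On the barrier the forecaster gave 13.0 kcal/mol, which is 1.7 kcal/mol too high. End minus start is -0.7 kcal/mol, too little to call one the lower. Electronic energies hold no zero-point energy, and a hydrogen moves in this step.

Now the hydrogen in flight. C3-H5 is 1.63 Å at the transition state and 1.16 Å in the product form. The guess for C3-H5 in the transition state, 1.70 Å, turned out 0.07 Å too long. Co5-H5 reads 1.48 Å at the saddle point, against 1.46 Å in the reactant form and 1.73 Å in the product form. For Co5-H5 at the transition state the forecast stood at 1.55 Å, 0.07 Å too long. Co5-C3 comes to 2.08 Å at the saddle, against 2.03 Å in the reactant form and 2.19 Å in the product form.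

Then the frame around it. In the reactant form C1-C3 is 1.40 Å, at the saddle point 1.42 Å, in the product form 1.50 Å. At the saddle point Co5-C1 is 2.04 Å, in the product form 1.95 Å. The alkene starts turned across the bond from Co5 to H5 and has not fully lined up at the saddle point. The angle C1-Co5-H5 is 86° in the transition state, and the angle Co5-H5-C3 measures 84° at the saddle. On Co5, P4 starts beside H5, and at the end it still stands beside H5.

Last, the limits for these notes. Forms with the ligands rearranged were not computed. No other reactive group of the molecule was tried. The earlier and later steps of the cycle were left out. The drawing fixed which carbon ends on cobalt, and the calculation did not choose it.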